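A: To the forecaster the first thought was of an amino group that would walk from one carbon to another inside a single molecule. Here is the reactant, `[H]/N=[C:3](\C[CH:9]=[C:5](N)N)[NH2:6]`, and here the product, `[H]/N=[C:3]1\C[CH:9]1[C:5](N)(N)[NH2:6]`.

B: Read the bonds off for me.

A: N6 starts on C3, the carbon that also carries the imine nitrogen. C3-N6 breaks, C5-N6 forms, and C3-C9 forms. The product has a ring of three carbons, made of C3, the methylene carbon and C9. C5 ends outside that ring, bearing three amino groups.

B: What did the forecaster make of the cost?

A: The forecaster reasoned that breaking C3-N6 would give up a strong bond and the conjugation of N6 with the imine. It thought the new bond at C5 would go to a carbon already loaded with two amino groups. The forecaster judged that the small ring with its exocyclic imine would put the product above the reactant, and that the barrier should therefore be high.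

B: And the look of the saddle point?

A: The forecaster inferred that the transition state should look like the product. It expected the departing nitrogen bond to be largely broken and stretched accordingly. The arriving bond was expected to be fairly advanced, yet still clearly stretched beyond a single bond.

B: Then to the calculation. Where does the geometry stand?

A: The reacting atoms C3, C9, C5 and N6 form a ring of four atoms at the saddle point. Take the arriving bond: the optimised structure has C5-N6 at 1.57 Å at the transition state, against C5-N6 at 1.46 Å at the product end of the path.

B: The verdict on that length?

A: The blind forecast of 2.00 Å for C5-N6 at the transition state was 0.43 Å too long.

B: Now the departing bond.

A: It begins with C3-N6 at 1.38 Å at the reactant end of the path, and the saddle point shows C3-N6 at 1.63 Å at the transition state. For this distance, the forecast of 2.05 Å for C3-N6 was 0.42 Å too long.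

B: How do the two nitrogen bonds compare with each other?

A: C3-N6 at the transition state, 1.63 Å, is longer than C5-N6, 1.57 Å. The ring-closing contact is found with C3-C9 at 1.71 Å at the transition state.

B: Lengths are one measure. How far have the bonds come in bond order?

A: A word on the measure: the bond orders are of Wiberg's kind, in the IAO basis and the charges are IAO charges, at B3LYP-D3(BJ)/def2-SVP. By that count C5-N6 has covered 81% of the way to its product bond order at the transition state, and C3-C9 has covered 66% of the way to its product bond order. For the breaking bond, C3-N6 has covered 41% of the way to its product bond order.

B: So what is the sequence between the two nitrogen bonds?

A: Along the path C3-N6 lags behind C5-N6, and the path runs in one stage.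

B: Does N6 change its charge on the way?

A: The nitrogen goes from N6 with a charge of -0.50 e at the reactant end of the path to N6 with a charge of -0.32 e at the transition state. Its new partner goes from C5 with a charge of 0.22 e at the reactant end of the path to C5 with a charge of 0.33 e at the transition state.

B: And the overall position of the saddle point?

A: On average the three forming and breaking bonds stand at 63% of their change in bond order. On the question of position, the blind forecast that the transition state would be late holds: the transition state is late.

B: That leaves the energies. What is the convention?

A: Throughout, barriers are counted from the minimum at the reactant end of the path; unless something else is named they are given in electronic energy, in the gas phase, at M06-2X/def2-TZVP//B3LYP-D3(BJ)/def2-SVP. The two ends of the path are separated by a reaction energy in electronic energy between the minima at the two ends of the path at M06-2X/def2-TZVP//B3LYP-D3(BJ)/def2-SVP in the gas phase that comes to 31.9 kcal/mol.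

B: How high is the climb?

A: The calculation finds a barrier in electronic energy above the minimum at the reactant end of the path at M06-2X/def2-TZVP//B3LYP-D3(BJ)/def2-SVP in the gas phase that comes to 78.2 kcal/mol.

B: And against that number?

A: The blind forecast of 55.0 kcal/mol for the barrier in electronic energy above the minimum at the reactant end of the path at M06-2X/def2-TZVP//B3LYP-D3(BJ)/def2-SVP in the gas phase was 23.2 kcal/mol too low.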